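Nothing is taken on trust here, so start where every bond is still as drawn. One partner is `CC(=O)[C:3]#[N+:2][O-:7]`: an acetyl group on C3, C3 triply bonded to N2, and N2 carrying a formal positive charge next to O7 with its formal negative charge. The other partner is `CC[C:5]#[CH:4]`, an alkyne whose C5 bears an ethyl group and whose C4 bears only a hydrogen. The product is `CC[c:5]1[c:3](C(C)=O)[n:2][o:7][cH:4]1`, a ring of five atoms as drawn, made of C5, C3, N2, O7 and C4.

What has to happen can be read off these structures. C3-C5 forms. O7-C4 forms. The triple bond C3-N2 is drawn as a ring double bond in the product, and the alkyne bond C5-C4 is likewise drawn as a ring double bond. The acetyl and ethyl groups keep their bonds and end on neighbouring ring carbons, C3 and C5. The reacting atoms at the saddle point form a ring of five atoms.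

That leaves what the drawings cannot tell. Does the ring close in a single pass, or is there a stop on the way? Where along the path does the top of the climb lie? How high is it? And where do the two new bonds stand at the top and at the end?

Two conventions are needed to make any answer readable. On the bonds, by bond order is meant the Wiberg bond order in the IAO basis, by charge the IAO charge. On the energies, energies are given in electronic energy at B3LYP-D3(BJ)/def2-SVP in the gas phase, unless something else is named, and a barrier is counted from the complex of the two partners.

The question of a stop comes up at once, and the computed path settles it: the path runs in one stage.

Now to the top of the climb, where the things to look at are the two gaps, carbon to carbon and oxygen to carbon. In the calculation, at 23% of the stretch of the path in which the bonds change the electronic energy at B3LYP-D3(BJ)/def2-SVP in the gas phase is 14.5 kcal/mol above the complex of the two partners, with C3-C5 at 2.26 Å (bond order 0.26), O7-C4 at 2.39 Å (0.18). As for the position of that point, judged by how far the bond changes have come, the transition state is early.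

How far can the height be trusted? A sceptic wants it from a second method on the same geometry. The path's own value is a barrier of 14.5 kcal/mol in electronic energy above the complex of the two partners at B3LYP-D3(BJ)/def2-SVP in the gas phase. The second method returns a barrier of 17.3 kcal/mol in electronic energy above the complex of the two partners at ωB97M-V/def2-TZVP//B3LYP-D3(BJ)/def2-SVP in the gas phase.

What of the pace of each new bond beyond the top? For the carbon-carbon bond, C3-C5 reaches half of its change at 45% of the stretch of the path in which the bonds change. For the oxygen-carbon bond, O7-C4 reaches half of its change at 56% of that stretch.

What remains is the product end. There the points to check are whether both gaps have become ring bonds and where the energy stands relative to the starting complex. The computed path shows that at 99% of the stretch of the path in which the bonds change the electronic energy at B3LYP-D3(BJ)/def2-SVP in the gas phase is 65.7 kcal/mol below the complex of the two partners, with C3-C5 at 1.49 Å (bond order 1.15), O7-C4 at 1.45 Å (1.05).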